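`C[C:7](N/[C:4](C)=[CH:1]/O)=[O:6]`

You have a methyl group on C7 and another on C4, a hydroxyl group on C1, and one nitrogen between C7 and C4: `C[C:7](N/[C:4](C)=[CH:1]/O)=[O:6]>>C[C@:7]12N[C@@:4]1(C)[C@H:1](O)[O:6]2`. In this step, as in every member of its class, a carbon-carbon bond forms, a carbon-oxygen bond forms, a carbon-carbon double bond becomes a single bond and a carbon-oxygen double bond becomes a single bond; the members are steps that start from one molecule, all from a public data set and recomputed here. Membership goes by the changing bonds and by which of them share an atom, not by what else the molecule bears; the largest member has 9 non-hydrogen atoms.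

What do you have in front of you? It is one open-chain molecule, an amide whose nitrogen carries a hydrogen and links the carbonyl carbon C7 to the alkene carbon C4. C7 holds O6 by a double bond, and C4 holds C1 by a double bond. C1 also bears one hydrogen. Which atoms meet? C7 joins C4 across the nitrogen, so C7-C4 forms. At the other end of the molecule O6 joins C1, so C1-O6 forms. C4-C1 drops to a single bond, and C7-O6 drops to a single bond. At the saddle point the reacting atoms C1, C4, C7 and O6 form a ring of four atoms.

And the product? It has two new rings that share the new bond C7-C4: a three-membered ring of C4, C7 and the nitrogen, and a four-membered ring of C1, C4, C7 and O6. C7 and C4 each now bear a methyl group and the ring nitrogen, O6 links C7 to C1, and C1 keeps its hydroxyl group and hydrogen.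

The geometries come from B3LYP-D3(BJ)/def2-SVP; the barriers, electronic energies in the gas phase, count from the minimum at the reactant end of the path. The barrier of this step: 80.6 kcal/mol at B3LYP/def2-SVP; 79.7 kcal/mol at B3LYP-D3(BJ)/def2-SVP; the move, -0.9 kcal/mol. For that change the class's median is -0.4 kcal/mol over 118 steps computed alike; eight of ten lie between -0.9 kcal/mol and +0.4 kcal/mol; this step lies at the lower edge of that span. In the median the class hardly moves, by -0.4 kcal/mol: what matters is the allowance; for a next step computed alike expect the barrier at B3LYP-D3(BJ)/def2-SVP within 0.8 kcal/mol of its barrier at B3LYP/def2-SVP plus the class's median: eight of ten or more of the counted steps lay inside. For this step the sum of 80.6 kcal/mol and the median is 80.2 kcal/mol; the barrier at B3LYP-D3(BJ)/def2-SVP is 79.7 kcal/mol, 0.5 kcal/mol away, within the allowance; without the median the distance is 0.9 kcal/mol. This step is itself among the 118 steps counted.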